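What could the forecaster see, and what not? It saw the structures, the bonds that change and the medium, and it saw no number of the calculation. The step as drawn is `c1(c(cc(C(=O)O[C@H]2[C@@H]([C@H](O)C[C@@](C2)(O)[C@@]([O-:6])([NH2+:7]CCC)OCC(F)(F)F)O)cc1O)O)O.c1ccc[nH:8][c:5]1=[O:3]>>[C@@H]1(O)[C@H](O)C[C@@]([C@@]([NH:7]CCC)(OCC(F)(F)F)[OH:6])(C[C@H]1OC(=O)c1cc(c(c(c1)O)O)O)O.[n:8]1cccc[c:5]1[OH:3]`. In the substrate, N7 carries a positive charge and bears H7, O6 carries a negative charge, and both atoms are bonded to one carbon. In the pyridone, H8 sits on N8 and O3 sits on C5. Two bonds form, O6-H8 and H7-O3, and two break, N7-H7 and N8-H8. What happens here is a proton relay by way of 2-pyridone that turns a zwitterionic tetrahedral adduct into the neutral form.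

What can be argued from this alone about the height of the barrier? The forecaster argued that the separated charges of the substrate would be poorly supported in the gas phase. It reasoned that their collapse would be a strong driving force. It expected both protons to lean toward their new partners in the reactant. The forecaster judged that the barrier would be set mostly by the reorganisation of the ring formed by the partners and by the unequal progress of the two transfers.

And the geometry of the saddle point? The forecaster judged O6 to be by far the strongest base present. It thought O3 would be a weak base until the pyridone ring lost H8. It therefore expected H8 to be largely delivered to O6. H7 should remain mainly on N7, though strongly drawn toward O3.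

All of that needs testing against numbers. The source of structures and energies is a neural network potential, OrbMol v2. The measure is gas-phase electronic energy, from the minimum at the start of the path; at the start of the path the molecules lie together as one complex.

How high is the saddle point, then? The computation finds a barrier of 6.3 kcal/mol. The blind forecast of 3.0 kcal/mol for the barrier turned out 3.3 kcal/mol too low. What does the whole step amount to in energy? It comes to a reaction energy of -1.8 kcal/mol, between the two end minima, where the products lie together as one complex. The start is one located arrangement of the partners, in one conformer, which need not be the lowest.

Next, the two bonds that break: what are their lengths in the reactant? The optimised reactant has N7-H7 at 1.05 Å in the path's first minimum and an N8-H8 distance of 1.04 Å at the path's reactant end. The saddle point has N7-H7 of length 1.21 Å in the transition structure and an N8-H8 distance of 1.28 Å at the saddle. N8-H8 at the saddle, 1.28 Å, is longer than N7-H7, 1.21 Å.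

Lengths alone leave open how much of each bond remains. Bond orders are Wiberg's, by GFN2-xTB. The two breaking bonds appear with N7-H7 with a bond order of 0.52 in the transition structure and N8-H8 with a bond order of 0.43. The new bonds appear with O6-H8 with a bond order of 0.43 and H7-O3 with a bond order of 0.35. The pyridone's carbon-oxygen bond appears as O3-C5 with a bond order of 1.33.

What remains is the distance of each proton from its new oxygen. For H8 on O6, the product has an O6-H8 separation of 1.00 Å in the path's last minimum, and the saddle point has O6-H8 measuring 1.20 Å at the saddle. The forecast of 1.20 Å for O6-H8 turned out right to the printed digit. For H7 on O3, the product has H7-O3 measuring 0.99 Å in the path's last minimum, and the saddle point has H7-O3 at 1.29 Å at the saddle point. The forecast of 1.45 Å for H7-O3 turned out 0.16 Å too long. The potential approximates ωB97M-V with def2-TZVPD. The energy of the saddle point was lowered by three tenths of a kcal/mol, a correction fitted to DFT on steps of this kind. Zero-point energy is missing from the electronic energies, while a hydrogen moves in this step.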